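Read from the drawing `C/[C:4](=[CH:2]/[C:1](c1ccccc1F)=[O:6])[O:8][CH:3]=O>>C[C:4](/[CH:2]=[C:1](/c1ccccc1F)[O:6][CH:3]=O)=[O:8]`, a methyl group sits on C4 and a fluorophenyl group on C1, with the fluorine on the ring carbon ortho to the one bonded to C1. Between these two carbons stands C2, which bears one hydrogen. In the reactant, C2 is joined to C4 by a carbon-carbon double bond and to C1 by a single bond. C1 is a ketone carbon, doubly bonded to O6, and it carries the aryl ring. C4 carries O8 through a single bond, and O8 bears a formyl group, whose carbon C3 has one hydrogen and a doubly bonded oxygen of its own. The reactant is a formate ester of an enol, with an aryl ketone at the other end of its alkene. In the reaction the formyl group passes from one oxygen to the other: O6-C3 forms and O8-C3 breaks in the same step. As drawn, C1-C2 rises to a double bond, C2-C4 drops to a single bond, C4-O8 rises to a double bond, and O6-C1 drops to a single bond. The product is a formate ester of the enol at C1: O6 now bears the formyl group, and C4 is now a ketone carbon. As drawn, this reaction is a 1,5-shift of an acyl group between the two oxygens of an enol ester of a 1,3-dicarbonyl compound; a card (a summary in numbers, counted over reactions of one class) of that class is counted over 35 such reactions that we have computed ourselves; all of them start from an enol formate, acetate or other ester formed at the acetyl group of a 1,3-diketone, or an enol acetate formed at the formyl group of a 3-oxoaldehyde; in all they have 14 to 23 non-hydrogen atoms. The level is ωB97M-V/def2-TZVP//B3LYP-D3(BJ)/def2-SVP in the gas phase, the energies are electronic, and a barrier counts from the minimum at the reactant end of the path. The card's median barrier is 14.5 kcal/mol, and eight of ten of its barriers lie between 12.4 kcal/mol and 16.6 kcal/mol. The card checks itself: one member is left out and estimated by the median of the rest, and so each in turn; the mean miss is 1.1 kcal/mol, and 77% of the members are met within two kcal/mol. For this reaction, left out of the count, the card says 14.5 kcal/mol. This reaction's own calculation finds a barrier of 11.8 kcal/mol. That lies under the lower end of the span of the card's middle eight tenths. At 2.7 kcal/mol too high, the estimate's miss is larger than the card's mean error of 1.1 kcal/mol. At the saddle point, for O6-C3 the card's middle eight tenths run from 1.67 Å to 1.78 Å, the card's estimate is 1.75 Å, the calculated length 1.66 Å; for O8-C3 the card's middle eight tenths run from 1.68 Å to 1.80 Å, the card's estimate is 1.76 Å, the calculated length 1.67 Å.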